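Let us put the step on the board: `N(C(=O)C)C[C@H]1CN(C(O1)=O)c1cc(c(N2CCN(CC2)C(=O)C(/[CH:1]=[CH:4]/c2cscc2)=O)cc1)F.[cH:8]1o[cH:6][cH:7][cH:2]1>>s1ccc(c1)[C@H:4]1[C@H:6]2O[C@@H:8]([C@@H:1]1C(C(=O)N1CCN(c3c(cc(N4C(=O)O[C@H](C4)CNC(C)=O)cc3)F)CC1)=O)[CH:2]=[CH:7]2`. The forecaster thought of the furan as the diene and of C1-C4 as the dienophile. The forecaster had the structures, the changing bonds, the method and what was asked, but no number. The drawing shows a Diels-Alder reaction.

We read the drawing together. In the substrate C1 carries the ketone carbonyl, that carbonyl is bonded to the amide carbonyl, and C4 carries the thienyl ring. In the furan, C6 and C8 stand next to the oxygen, with C7 and C2 between them. In the product C4-C6 and C1-C8 are new bonds, and the oxygen bridges C6 and C8. C1-C4 falls to a single bond, and so do C6-C7 and C2-C8, while C7-C2 becomes a double bond.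

The forecaster reasoned that the ketone would make the double bond fairly electron-poor. It thought the amide carbonyl might give less help than a second fully conjugated acceptor. The forecaster judged C4 to be the conjugate, electrophilic position. It expected C1 to develop enolate-like character as charge flowed in from the furan. The forecaster expected C4-C6 to be well formed at the saddle point, with C1-C8 clearly longer. It thought the thienyl group on C4 could reduce that imbalance somewhat. The forecaster judged the carbonyl the stronger directing influence.

For the barrier, the forecaster judged the furan a poor diene. It expected the dienophile to sacrifice the conjugation between the alkene and the thienyl ring. It reasoned that a substituent at each alkene carbon would cost something too. Those factors were expected to raise the barrier, and the strong acceptor was expected to lower it.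

We turn to the calculation. Both energies and geometries rest on the neural network potential OrbMol v2. The potential aims to copy ωB97M-V/def2-TZVPD. A small network taught on like steps at the potential's target DFT level corrected geometries and energies alike. Gas-phase electronic energy is meant, counted from the isolated molecules. For the whole step we write down a -11.6 kcal/mol reaction energy, between the separated, relaxed molecules of both sides. The climb to the transition state comes out as a 17.4 kcal/mol barrier. The blind forecast of 17.0 kcal/mol for the barrier was 0.4 kcal/mol too low. A single initial conformer stands behind the barrier.

Let us look at the new bonds in the product, where the calculation shows a C4-C6 length of 1.56 Å at the product end of the path and C1-C8 at 1.57 Å at the product end.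

We return to the transition state. Wiberg bond orders and charges were computed with GFN2-xTB. On the two partners, the furan has given up electron density at the transition state, and the substrate has taken up electron density at the transition state. The alkene bond carries a C1-C4 bond order of 1.34 at the saddle. On the furan side we read a C6-C7 bond order of 1.28, a C7-C2 bond order of 1.56 and a C2-C8 bond order of 1.31.

Now C4-C6, where the computed structure shows a C4-C6 bond order of 0.44 and C4-C6 at 2.01 Å in the transition state. The guess of 2.05 Å for C4-C6 came out 0.04 Å too long. For C1-C8 the saddle point has a C1-C8 bond order of 0.32 and C1-C8 at 2.18 Å in the transition state. The forecast of 2.55 Å for C1-C8 ended up 0.37 Å too long. The carbonyl group on the alkene lies under the diene (endo), and the other approach is not told here.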